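Let us start from what is on the board. On the left we draw `C=[C:4]([N:10]=[C:3](O)O)[NH2:6]`, on the right `CC[O:7][C@H:11]1C[C@H:2]1C`, and we call what happens to them the first reaction and the second reaction.

We take the left-hand molecule by itself. It is an open chain. A terminal methylene group is doubly bonded to C4. C4 also bears the amino group N6 and, through a single bond, the nitrogen N10. N10 is doubly bonded to C3, and C3 carries two hydroxyl groups. There is a hydrogen on each oxygen and two on N6, and we note that none of them is labelled. The whole change is `C=[C:4]([N:10]=[C:3](O)O)[NH2:6]>>C=[C:4]=[N:10][C:3](O)(O)[NH2:6]`. What has to happen to get from one side to the other? The amino group leaves C4 and ends on C3: C4-N6 breaks and C3-N6 forms. N10 stays between the two carbons throughout. C3-N10 drops to a single bond and C4-N10 rises to a double bond. At the end C4 holds two cumulated double bonds, one to the methylene carbon and one to N10. C3 is now a carbon with four single bonds, to N10, to N6 and to the two hydroxyl oxygens. At the transition state the reacting atoms C3, N10, C4 and N6 form a ring of four atoms.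

Now the right-hand molecule. It is a three-membered carbon ring with two substituents and nothing unsaturated in it. C11 bears the ethoxy group through O7 and the hydrogen H11; C2 bears a methyl group; the third ring member is an unlabelled methylene group. Both C11 and C2 are drawn as stereocentres. The change is `CC[O:7][C@H:11]1C[C@H:2]1C>>CC[O+:7]=[C-:11]C[CH2:2]C`. The ring bond C11-C2 breaks, and the ring is gone. H11 moves across to the neighbouring carbon: C11-H11 breaks and C2-H11 forms. O7-C11 rises to a double bond. What remains is an open chain in which C2 has become a methylene group. C11 is left with no hydrogen and is drawn with a negative formal charge, next to a positive one on O7. At the transition state three of the four named atoms form a ring, and a bond that changes lies outside it.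

Where are the two alike, read off the drawings alone? In each, something bound to one carbon ends on another carbon of the same molecule, and in each a single bond from carbon to a heteroatom is drawn double at the end. Where do they part? The first reaction starts from a chain with two double bonds, two nitrogens and two oxygens, and ends as a chain free of formal charges. The second reaction starts from a saturated ring with one oxygen, opens that ring, and ends with a pair of opposite formal charges next to each other. What travels is an amino group on one side and a single hydrogen atom on the other. The count of bonds differs too: one bond breaks in the first reaction, two break in the second, and one forms in each. For the bookkeeping ahead we hold on to one of these points: one or more of the bonds that form or break in the second reaction end at a hydrogen atom, in the first reaction none does; both start from one molecule and end as one. The drawings show many other differences, and we keep them in view.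

How high is each barrier, and what becomes of it on the way from electronic energy to free energy? Next come the conventions and then the barriers.

Each barrier is counted from the minimum at the reactant end of the path; all stand at ωB97M-V/def2-TZVP on geometries from B3LYP-D3(BJ)/def2-SVP in the gas phase. Temperature 298.15 K; zero-point and thermal terms from the frequencies at B3LYP-D3(BJ)/def2-SVP. From electronic energy to free energy, the first reaction's barrier in kcal/mol reads 56.6, 53.6 (zero-point energy added), 53.8 (enthalpy), 53.6 (free energy, harmonic, 1 atm), 53.5 (free energy, low modes after Grimme, 1 M). The barrier of the second reaction, kind by kind, in kcal/mol: 56.7 (electronic energy), 53.2 (with zero-point energy), 53.2 (enthalpy), 53.2 (free energy, harmonic, 1 atm), 53.2 (free energy, low modes after Grimme, 1 M).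

What does the zero-point energy do to each? The calculation finds that zero-point energy shifts the second reaction's barrier by -3.5 kcal/mol and the first reaction's by -3.0 kcal/mol; 0.5 kcal/mol lies between the two steps, and the lower one is the second reaction's. Next we look at the step from enthalpy to free energy. Going from enthalpy to free energy (harmonic, 1 atm) moves the first reaction's barrier by -0.2 kcal/mol and the second's by 0.0 kcal/mol: about the same step in both. How do the two zero-point steps sit among other computed reactions of their own sort? For the amino shift, -3.0 kcal/mol is the first reaction's zero-point step; the 4,051 computed reactions from one molecule with no hydrogen among the atoms whose bonds form or break have a median of -1.8 kcal/mol, with the first tenth at -3.3 kcal/mol and the last at -0.8 kcal/mol: it lies between the two tenths. For the ring opening with its hydrogen shift, among the 2,900 computed reactions from one molecule with a hydrogen among the atoms whose bonds form or break the zero-point step has a median of -3.7 kcal/mol and its first and last tenth at -5.5 kcal/mol and -2.6 kcal/mol: the second reaction's, -3.5 kcal/mol, lies between these two tenths. The last kind of energy changes the standard state. Moving the standard state from 1 atm to 1 M leaves both free-energy barriers as they are: in each reaction one species goes in and one saddle point comes out. Where does that leave the two side by side? In the computed numbers, counted as the first reaction's barrier less the second's, the gap is -0.1 kcal/mol in electronic energy and +0.3 kcal/mol in free energy (low modes after Grimme, 1 M): it has moved by less than 1.0 kcal/mol. Finally we set this pair against other pairs: as in 81 of 100 pairs of this kind, the reaction with a hydrogen among the atoms whose bonds form or break has the lower zero-point step.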